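`COC(=O)[C@@]1(CO)C[C@H:8]2[CH:1]=[CH:3][C@@H:7]1[N:9]=[N:5]2>>COC(=O)[C@@]1(CO)C[CH:8]=[CH:1][CH:3]=[CH:7]1.[N:5]#[N:9]`

`CC[C@@]1(C(=O)OC)C[C@@H:8]2[CH:1]=[CH:3][C@H:7]1[N:9]=[N:5]2>>CC[C@@]1(C(=O)OC)C[CH:8]=[CH:1][CH:3]=[CH:7]1.[N:5]#[N:9]`

As drawn, from left to right, either reaction is a retro-Diels-Alder loss of dinitrogen from the bridged adduct of an azine and an alkene or allene.

One change separates the two structures: the hydroxymethyl member carries a hydroxymethyl group on the quaternary ring carbon, and the ethyl member carries an ethyl group on that carbon. A methyl ester sits on the quaternary carbon in both. Each reactant is a bridged bicycle with three two-atom bridges between two bridgehead carbons. The bridgeheads are C7 and C8. One bridge is the nitrogen pair N5 and N9, joined by a double bond as drawn. One is the alkene pair C1 and C3. The third is the quaternary carbon, bonded to C7, and a methylene carbon, bonded to C8.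

In both members C8-N5 and N9-C7 break, and no new bond between separate atoms forms. C8-C1 rises to a double bond, C7-C3 rises to a double bond, N5-N9 rises to a triple bond, and C3-C1 drops to a single bond. The changed group stands next to C7, an atom that loses a bond, and its own carbon changes no bond. The products are dinitrogen, from N5 and N9, and a cyclohexadiene that still bears the ester and the changed group on its quaternary carbon.

A barrier means, for both members, the height above the reactant at its lowest located minimum; the level B3LYP-D3(BJ)/def2-SVP and the gas phase apply to every barrier here; both kinds of energy rest on the geometries computed at B3LYP-D3(BJ)/def2-SVP, and the harmonic frequencies are computed there too; at 1.0 kcal/mol or less a gap counts as too close to call; the free energies are for 298.15 K, each molecule taken as an ideal gas at 1 atm.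

The barriers in electronic energy are 8.2 kcal/mol for the hydroxymethyl member and 7.1 kcal/mol for the ethyl member; the ethyl member's is the lower by 1.1 kcal/mol.

The hydroxymethyl member comes to a barrier of 5.9 kcal/mol in free energy, the ethyl member to one of 5.0 kcal/mol; the gap, 0.9 kcal/mol, is too close to call.

The barriers move by -2.3 kcal/mol for the hydroxymethyl member and by -2.1 kcal/mol for the ethyl member between electronic energy and free energy; the ethyl member's barrier less the hydroxymethyl member's makes a gap of -1.1 kcal/mol before the change and of -0.9 kcal/mol after, a move of 0.2 kcal/mol.

Over 416 counted pairs, made of 385 reactions of this class, barriers move by 2.2 kcal/mol in the median, gaps by 0.1 kcal/mol, each taken without its sign; in eight of ten pairs the gap moves by 0.3 kcal/mol at most; the order that is called in electronic energy, in 71 pairs, stands in free energy in 44, is turned round in none and is too close to call in 27; this pair is among those counted.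

With a further pair of the class in view, take the gap in electronic energy as the estimate of the gap in free energy, usually to within 0.3 kcal/mol; a single barrier is another matter: its median move, 2.2 kcal/mol, is at least twice the gap's, 0.1 kcal/mol; these numbers are on the change of the kind of energy alone, not on how true the harmonic treatment is.

This pair's gap moves by 0.2 kcal/mol, within the allowance of 0.3 kcal/mol; the pair's order, called in electronic energy, comes too close to call in free energy.

How often such an estimate holds was counted on some computed cases of the class; for further cases it may hold less often.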